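The reaction as drawn is `FC(F)(F)[C:8](=[NH:9])[O:4][CH2:3]/[CH:2]=[CH:7]/C1CCCC1>>FC(F)(F)[C:8]([NH:9][C@H:7](C1CCCC1)[CH:2]=[CH2:3])=[O:4]`. On the left, C8 carries the trifluoromethyl group and is bonded to O4 and, by a double bond, to N9, which bears one hydrogen. O4 is bonded to the methylene carbon C3, C3 is joined to C2, and C2 is double-bonded to C7, which carries the cyclopentyl ring and one hydrogen. On the right, C7 is bonded to N9, and C2 and C3 make up a terminal vinyl group. The step drawn here, read from left to right, is a [3,3]-sigmatropic rearrangement of an allylic imidate to an amide (the Overman type).

Read from the drawing, N9-C7 forms and O4-C3 breaks. C2-C7 drops to a single bond and C3-C2 rises to a double bond; C8-O4 rises to a double bond and N9-C8 drops to a single bond. The reacting atoms N9, C8, O4, C3, C2 and C7 make a ring of six, and in the calculation its saddle point is a chair. How high does that saddle point stand above the reactant? And which number is meant by its barrier, once the kind of energy or the level of theory changes?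

The level is ωB97M-V/def2-TZVP//B3LYP-D3(BJ)/def2-SVP in the gas phase, the energies are given in electronic energy and a barrier is counted from the reactant at its lowest located minimum, unless something else is named. On that footing the calculation arrives at a barrier that comes to 34.1 kcal/mol in electronic energy above the reactant at its lowest located minimum at ωB97M-V/def2-TZVP//B3LYP-D3(BJ)/def2-SVP in the gas phase.

Zero-point energy is the vibrational energy that a molecule retains even in its lowest vibrational state. Counting that term, the step shows a barrier that comes to 33.2 kcal/mol in electronic energy with zero-point energy above the reactant at its lowest located minimum at ωB97M-V/def2-TZVP//B3LYP-D3(BJ)/def2-SVP in the gas phase; going from electronic energy to electronic energy with zero-point energy at B3LYP-D3(BJ)/def2-SVP in the gas phase moves the barrier, counted from the reactant at its lowest located minimum, by 0.9 kcal/mol: the two values count as about the same. Enthalpy comes next, with a barrier that comes to 32.4 kcal/mol in enthalpy above the reactant at its lowest located minimum at ωB97M-V/def2-TZVP//B3LYP-D3(BJ)/def2-SVP in the gas phase; going from electronic energy to enthalpy at B3LYP-D3(BJ)/def2-SVP in the gas phase lowers the barrier, counted from the reactant at its lowest located minimum, by 1.7 kcal/mol. Free energy in the harmonic treatment brings a barrier that comes to 36.2 kcal/mol in free energy (harmonic, 1 atm) above the reactant at its lowest located minimum at ωB97M-V/def2-TZVP//B3LYP-D3(BJ)/def2-SVP in the gas phase; going from electronic energy to free energy (harmonic, 1 atm) at B3LYP-D3(BJ)/def2-SVP in the gas phase raises the barrier, counted from the reactant at its lowest located minimum, by 2.1 kcal/mol. The treatment of low modes is the next choice, and it gives a barrier that comes to 34.8 kcal/mol in free energy (low modes after Grimme, 1 atm) above the reactant at its lowest located minimum at ωB97M-V/def2-TZVP//B3LYP-D3(BJ)/def2-SVP in the gas phase; going from electronic energy to free energy (low modes after Grimme, 1 atm) at B3LYP-D3(BJ)/def2-SVP in the gas phase moves the barrier, counted from the reactant at its lowest located minimum, by 0.7 kcal/mol: the two values count as about the same. The standard state is the remaining choice among the kinds of energy, and the calculation has a barrier that comes to 36.2 kcal/mol in free energy (harmonic, 1 M) above the reactant at its lowest located minimum at ωB97M-V/def2-TZVP//B3LYP-D3(BJ)/def2-SVP in the gas phase beside a barrier that comes to 34.8 kcal/mol in free energy (low modes after Grimme, 1 M) above the reactant at its lowest located minimum at ωB97M-V/def2-TZVP//B3LYP-D3(BJ)/def2-SVP in the gas phase. Going from electronic energy to free energy (harmonic, 1 M) at B3LYP-D3(BJ)/def2-SVP in the gas phase raises the barrier, counted from the reactant at its lowest located minimum, by 2.1 kcal/mol. Going from electronic energy to free energy (low modes after Grimme, 1 M) at B3LYP-D3(BJ)/def2-SVP in the gas phase moves the barrier, counted from the reactant at its lowest located minimum, by 0.7 kcal/mol: the two values count as about the same.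

What happens when the geometries stay fixed and the method changes? On the geometries optimised at B3LYP-D3(BJ)/def2-SVP, the saddle point's and those of the minima on both sides, the barrier in electronic energy above the reactant at its lowest located minimum in the gas phase comes to 28.3 kcal/mol at B3LYP-D3(BJ)/def2-SVP, 36.3 kcal/mol at M06-2X/def2-TZVP, 33.1 kcal/mol at ωB97X-D/6-311+G(d,p), 34.9 kcal/mol at ωB97X-D/def2-SVP and 34.1 kcal/mol at ωB97M-V/def2-TZVP. Set against the method that produced the geometries, in electronic energy in the gas phase, the change from B3LYP-D3(BJ)/def2-SVP to M06-2X/def2-TZVP//B3LYP-D3(BJ)/def2-SVP raises the barrier, counted from the reactant at its lowest located minimum, by 8.0 kcal/mol. In electronic energy in the gas phase, the change from B3LYP-D3(BJ)/def2-SVP to ωB97X-D/6-311+G(d,p)//B3LYP-D3(BJ)/def2-SVP raises the barrier, counted from the reactant at its lowest located minimum, by 4.8 kcal/mol. In electronic energy in the gas phase, the change from B3LYP-D3(BJ)/def2-SVP to ωB97X-D/def2-SVP//B3LYP-D3(BJ)/def2-SVP raises the barrier, counted from the reactant at its lowest located minimum, by 6.6 kcal/mol.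

Where does the step lead? The step has a -13.4 kcal/mol reaction energy in electronic energy between the minima at the two ends of the path at ωB97M-V/def2-TZVP//B3LYP-D3(BJ)/def2-SVP in the gas phase. The path shows a -16.2 kcal/mol reaction energy in electronic energy between the minima at the two ends of the path at B3LYP-D3(BJ)/def2-SVP in the gas phase.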